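How far can a class's median stand in for one of its members? I want to test that on one case, step by step.

I start with the drawings. The reactant is `C[C@:4](N)([O:1]N)[CH2:9][CH3:5]`. C4 is a carbon with four different neighbours: a methyl group, an amino group, the oxygen O1 and the methylene carbon C9. O1 carries a further nitrogen. C9 carries the terminal carbon C5. The product is `C[C:4](N)([CH3:5])[CH2:9][O:1]N`. Now C5 sits on C4, and O1 sits on C9. C9 is still bonded to C4. So I can list the changes. C4-C5 forms. C9-O1 forms. C9-C5 breaks. C4-O1 breaks. Two groups on neighbouring carbons trade places. The reacting atoms O1, C4, C5 and C9 form a ring of four atoms at the transition state.

What do I have to lean on before this case is treated by itself? A set of related reactions.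

The members of the class share this much: C4-C5 and C9-O1 form, and C9-C5 and C4-O1 break, from one reactant molecule, in the RGD1 data set, computed anew at B3LYP-D3(BJ)/def2-SVP. Nothing else is shared by rule. The numbers of the class are counted over the 57 reactions of this class from the RGD1 data set that we have computed anew, each with a path of our own that joins its two ends.

Before I take an energy, I fix the convention: what follows is electronic energy at ωB97M-V/def2-TZVP on geometries from B3LYP-D3(BJ)/def2-SVP in the gas phase wherever nothing else is named, with each barrier counted from the minimum at the reactant end of the path.

Now the anchor. Over those reactions the calculations give a median barrier of the class of 86.7 kcal/mol in electronic energy above the minimum at the reactant end of the path. That is a median. It is not this reaction's barrier.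

What does the card say for my reaction? Here the class card's estimate of 86.6 kcal/mol for the barrier in electronic energy above the minimum at the reactant end of the path at ωB97M-V/def2-TZVP//B3LYP-D3(BJ)/def2-SVP in the gas phase, made without this reaction, came out 6.4 kcal/mol too low. How good is such an estimate across the set? The check yields a mean absolute error of 4.1 kcal/mol for the card's own estimate of the barrier in electronic energy (the median of the other members), each member left out in turn. As a count, for 32% of the members the left-out estimate lies within two kcal/mol of the calculated barrier.

Next, the case itself. The computed path has a barrier of 93.0 kcal/mol in electronic energy above the minimum at the reactant end of the path at ωB97M-V/def2-TZVP//B3LYP-D3(BJ)/def2-SVP in the gas phase. From end to end it shows a reaction energy of 9.4 kcal/mol in electronic energy between the minima at the two ends of the path at ωB97M-V/def2-TZVP//B3LYP-D3(BJ)/def2-SVP in the gas phase.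

Now the geometry. I take the forming bonds to begin with. The class shows a median C4-C5 length of 2.15 Å at the transition states of the class and a median C9-O1 length of 2.38 Å. How do the card's lengths sit against this saddle point? For the carbon-carbon contact, the class card's estimate of 2.15 Å for C4-C5 at the transition state, made without this reaction, came out 0.10 Å too short. For the carbon-oxygen contact, the class card's estimate of 2.39 Å for C9-O1 at the transition state, made without this reaction, came out 0.39 Å too long.

Then the breaking bonds. On the ethyl side, the class card's estimate of 2.23 Å for C9-C5 at the transition state, made without this reaction, came out 0.16 Å too long. On the oxygen side, the class card's estimate of 2.17 Å for C4-O1 at the transition state, made without this reaction, came out 0.30 Å too short. How wide is the spread for that bond in the class? It runs from a 10th-percentile C4-O1 length of 1.93 Å at the transition states of the class to a 90th-percentile C4-O1 length of 2.46 Å.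

The optimised saddle point itself has 2.25 Å for C4-C5 and 2.00 Å for C9-O1 and 2.07 Å for C9-C5 and 2.47 Å for C4-O1 at the transition state.

Lengths of different kinds of bond are hard to set side by side. I turn to bond orders; bond orders are Wiberg bond orders in the IAO basis, at B3LYP-D3(BJ)/def2-SVP. Which of the two breaking bonds has gone further? By that measure, at the transition state, C4-O1 is further along than C9-C5. How do the breaking bonds stand against the forming ones? I find that at the transition state, C9-C5 is further along than C4-C5, and C9-C5 is further along than C9-O1 at the transition state. Where on the path does this point lie? Judged along the path, the saddle point is central.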